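`COc1ccccc1[CH2:1][CH2:6][S@@:3](C)=[O:7]>>COc1ccccc1[CH:1]=[CH2:6].C[S:3][OH:7]`

`COC(OC)[CH2:1][CH2:6][S@:3](C)=[O:7]>>COC(OC)[CH:1]=[CH2:6].C[S:3][OH:7]`

One class holds both reactions shown: taken from left to right as drawn, either one is a sulfoxide syn elimination.

One group separates the two structures: the 2-methoxyphenyl member has a benzene ring bonded to C1, with a methoxy group on the ring carbon next to the point of attachment, and the dimethoxymethyl member has at that position a carbon bearing one hydrogen and two methoxy groups. On the left-hand side of either reaction stands one molecule, a chain in which C1 bears the changed group and H1, C6 links C1 to S3, and S3 carries a methyl group and the doubly bonded O7. On the right-hand side stand two molecules: an alkene with C1 and C6 as its two carbons, and a sulfur compound in which S3 bears the methyl group and O7, and O7 bears the former H1. One bond is new, H1-O7. Two are gone, H1-C1 and C6-S3. C1-C6 rises to a double bond, and the sulfur-oxygen bond is drawn double on the left and single on the right. The changed group stands on C1 on both sides, directly on an atom whose bonds change; S3 and O7 lie further off, beyond C6.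

Right-hand side less left-hand side, taken between the separate, relaxed molecules of the two sides: that is either member's reaction energy; only the medium changes; the reaction energies stay electronic and at B3LYP-D3(BJ)/def2-SVP; the structures of reactants and products were optimised once, in the gas phase, and both media use them; two reaction energies within 1.0 kcal/mol of each other are too close to call; otherwise the more negative one is named as the lower.

In the gas phase the reaction energy of the 2-methoxyphenyl member is 12.2 kcal/mol and that of the dimethoxymethyl member 14.9 kcal/mol: the 2-methoxyphenyl member is lower in reaction energy by 2.7 kcal/mol.

The 2-methoxyphenyl member's reaction energy in a conductor-like polarizable continuum model of acetonitrile amounts to 13.0 kcal/mol, the dimethoxymethyl member's to 15.3 kcal/mol; the difference comes to 2.3 kcal/mol, and the lower value belongs to the 2-methoxyphenyl member.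

Subtracting the 2-methoxyphenyl member's reaction energy from the dimethoxymethyl member's gives the energy of a formal exchange: the dimethoxymethyl member's reaction forwards, the 2-methoxyphenyl member's backwards.

The shifts from the gas phase to the conductor-like model of acetonitrile are +0.8 kcal/mol (the 2-methoxyphenyl member) and +0.4 kcal/mol (the dimethoxymethyl member); with its sign, the difference is +2.7 kcal/mol before and +2.3 kcal/mol after the change, 0.4 kcal/mol apart.

In this class, where 80 pairs of 76 reactions are counted, 0.9 kcal/mol is the median size of a difference's change, 0.8 kcal/mol that of a reaction energy's shift; in eight pairs out of ten the change is 1.9 kcal/mol or less; 46 pairs can be ranked in the gas phase, and in the conductor-like model of acetonitrile the ranking is unchanged in 37, reversed in none and lost, as too close, in 9; this pair is one of the pairs counted for the class.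

Looking ahead to the next pair of this class, no correction is applied: the difference in the gas phase is taken over in the conductor-like model of acetonitrile, and eight times out of ten that misses by 1.9 kcal/mol or less; the lower member stays the lower in 37 of 46 pairs that can be ranked; here the difference is no steadier than a single reaction energy, whose median shift is 0.8 kcal/mol against 0.9 kcal/mol; agreement between the two settings is counted; the accuracy of the continuum model is a separate matter.

In this pair the difference changes by 0.4 kcal/mol, within the rule's 1.9 kcal/mol; the 2-methoxyphenyl member stays the lower member, in the gas phase and in the conductor-like model of acetonitrile.

How often such an estimate holds was counted on some computed cases of the class; for further cases it may hold less often.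

The def2-SVP basis is too small for the bonds of oxidised sulfur. On the same geometries the more reliable ωB97M-V/def2-TZVP gives gas-phase reaction energies of +20.0 kcal/mol for the 2-methoxyphenyl member and +20.6 kcal/mol for the dimethoxymethyl member. By those values the two reaction energies are too close to rank. In acetonitrile, by the same solvent shifts as above, they become +20.8 kcal/mol for the 2-methoxyphenyl member and +21.0 kcal/mol for the dimethoxymethyl member, so there the two reaction energies are too close to rank.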